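On seeing `C[N:1]=[N+:3]=[N-:9].C[C:2]#[C:5]c1ccc(F)cc1>>C[n:1]1[n:3][n:9][c:5](-c2ccc(F)cc2)[c:2]1C`, the forecaster thought that the alkyne would have to lose its linearity and that the azide would have to bend.

The step drawn here, read from left to right, is a 1,3-dipolar cycloaddition of an azide to an alkyne.

Partner A is `C[N:1]=[N+:3]=[N-:9]`, which bears N1, N3 and N9, and partner B is `C[C:2]#[C:5]c1ccc(F)cc1`, which bears C2 and C5. N1 carries a methyl group, C2 carries the other methyl group and C5 carries the fluorophenyl ring. Two bonds form, N1-C2 and N9-C5, and the product ring holds five atoms.

What would the climb be like? The forecaster reasoned that the orbital match between these two molecules would be modest. It reasoned that the fluorophenyl group would lower the relevant alkyne orbital a little, and that the methyl group on the other carbon would donate slightly. The forecaster concluded that the overall electronic activation would be weak.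

Would the two new bonds stand alike at the transition state? The forecaster mistook N9 for the more nucleophilic end of the azide, which is in fact the substituted nitrogen, N1. It reasoned that C5 would be the end where the aryl ring could stabilise a developing charge. N9-C5 should then be the shorter bond, and N1-C2 should be the longer one, between what the forecaster took for the less reactive ends.

Where on the path would that transition state lie? The forecaster reasoned that both distances would stand well beyond their final lengths and that the reaction would be strongly exothermic. The forecaster concluded that the transition state would be early.

Now the calculation. The path has a single stage, and its transition state has a single imaginary frequency of 386i cm-1.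

How high is the climb? Unless the sentence names something else, read every energy as electronic energy at ωB97M-V/def2-TZVP on geometries from B3LYP-D3(BJ)/def2-SVP in the gas phase and every barrier as measured from the separated molecules. The cost of reshaping the two partners comes first: the electronic distortion energy of partner B at B3LYP-D3(BJ)/def2-SVP in the gas phase, 11.5 kcal/mol, is smaller than that of partner A, 17.8 kcal/mol. The 17.8 kcal/mol of electronic energy to distort partner A, the 11.5 kcal/mol of electronic energy to distort partner B and the electronic interaction energy of -12.9 kcal/mol between them add up to the barrier of 16.4 kcal/mol in electronic energy above the separated molecules at B3LYP-D3(BJ)/def2-SVP in the gas phase. With the energy taken at the finer setting, the calculation arrives at a 21.9 kcal/mol barrier above the separated molecules, in electronic energy at ωB97M-V/def2-TZVP//B3LYP-D3(BJ)/def2-SVP in the gas phase. The blind forecast of 27.0 kcal/mol for the barrier in electronic energy above the separated molecules at ωB97M-V/def2-TZVP//B3LYP-D3(BJ)/def2-SVP in the gas phase came out 5.1 kcal/mol too high.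

What of the new bonds at the saddle point? The optimised structure has an N1-C2 distance of 2.21 Å at the transition state. The forecast of 2.30 Å for N1-C2 came out 0.09 Å too long, which counts as a hit. The second new bond comes with an N9-C5 distance of 2.21 Å. The forecast of 2.15 Å for N9-C5 came out 0.06 Å too short, which counts as a hit. The motion across the barrier divides as well: of the stretching of the two forming bonds in the imaginary mode, N1-C2 makes up 39%.

Where does the path end? The finished ring has an N1-C2 distance of 1.36 Å at the product end of the path and an N9-C5 distance of 1.37 Å. The step as a whole comes to a reaction energy of -74.1 kcal/mol between the separate, relaxed molecules of the two sides, in electronic energy at ωB97M-V/def2-TZVP//B3LYP-D3(BJ)/def2-SVP in the gas phase.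

How far have the bonds come at the saddle point? The bond orders are of Wiberg's kind, in the IAO basis and the charges are IAO charges, at B3LYP-D3(BJ)/def2-SVP. The new bonds show a bond order of 0.26 for N1-C2 at the transition state and a bond order of 0.28 for N9-C5. The bonds of the two partners stand at a bond order of 1.46 for N1-N3, a bond order of 2.11 for N3-N9 and a bond order of 2.42 for C2-C5. On average the two forming bonds stand at 21% of their change in bond order. The blind forecast that the transition state would be early holds: the transition state is early.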